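Let's start with the board, and read the reaction as drawn: `Cl[c:3]1o[cH:7][cH:8][cH:5]1.c1coc(C[CH:2]=[O:1])c1>>Cl[C@@:3]12O[C@@H:7]([CH:8]=[CH:5]1)[C@H:2](Cc1ccco1)[O:1]2`. What sits on the reacting atoms? The furan `Cl[c:3]1[cH:5][cH:8][cH:7]o1` carries a chlorine atom on C3, the ring carbon beside the ring oxygen. Its counterpart across that oxygen, C7, carries a hydrogen. The aldehyde `[O:1]=[CH:2]Cc1ccco1` brings its carbonyl group, C2 and O1, with a furylmethyl arm on C2.

Which bonds must form? You can count two: C7-C2 and C3-O1. Follow the drawing further and you see C8-C5 rise to a double bond, while C7-C8, C5-C3 and C2-O1 each drop to a single bond.

Now make the one change. Replace the chlorine by an ethyl group and you have `CC[c:3]1[cH:5][cH:8][cH:7]o1`, with the aldehyde untouched. So the varied group stands directly on C3, an atom that gains a bond in this step.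

What would you expect from the structures alone? The forecaster reasoned that positive character would gather at C3 during the attack on the carbonyl group. An ethyl group there should support that charge, and it should lift the filled orbital of the furan toward the empty orbital of the carbonyl group. A chlorine atom would pull electron density out of the ring, and it would sit badly beside an electron-poor C3. The forecaster expected the ethyl member to have the lower barrier, and it guessed a figure for the gap.

What follows is electronic energy at ωB97M-V/def2-TZVP on geometries from B3LYP-D3(BJ)/def2-SVP in the gas phase, with each barrier counted from the separated molecules, wherever nothing else is named. On the ordering of the two members, the blind forecast that the ethyl member would have the lower barrier holds: the barrier in electronic energy above the separated molecules at ωB97M-V/def2-TZVP//B3LYP-D3(BJ)/def2-SVP in the gas phase for the chloro member, 21.8 kcal/mol, is higher than that for the ethyl member, 19.7 kcal/mol. The blind forecast of 2.5 kcal/mol for the gap by which the ethyl member would lie below the other, both barriers taken in electronic energy above the separated molecules at ωB97M-V/def2-TZVP//B3LYP-D3(BJ)/def2-SVP in the gas phase, came out 0.4 kcal/mol too large, which counts as a hit. So what does the swap do to the barrier? The barrier in electronic energy above the separated molecules at ωB97M-V/def2-TZVP//B3LYP-D3(BJ)/def2-SVP in the gas phase of the chloro member lies 2.1 kcal/mol above that of the ethyl member.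

Now look inside each transition state. In both members the reacting atoms form a ring of six atoms there, and the shape is exo. The group stands on C3. The next bond to ask about is therefore C3-O1, and you read it against C7-C2. The bond orders are of Wiberg's kind, in the IAO basis, at B3LYP-D3(BJ)/def2-SVP. Take the chlorine case: at the transition state of the chloro member, C3-O1 is less advanced than C7-C2. Turn to the ethyl case: at the transition state of the ethyl member, C3-O1 is less advanced than C7-C2.

What do you see with the two structures side by side? The two members are about the same in the C7-C2 distance, the C3-O1 distance, the mean share of their change in bond order that the two forming bonds have made and the synchronicity, all at the transition state. Where do they stand along the path? The transition state is central in both members.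

And where does the step end? The reaction energy in electronic energy between the separate, relaxed molecules of the two sides at ωB97M-V/def2-TZVP//B3LYP-D3(BJ)/def2-SVP in the gas phase for the ethyl member, -3.7 kcal/mol, and that for the chloro member, -3.7 kcal/mol, are about the same.

One question remains for you: how far does the effect hang on the level? Set this beside the gap you have already seen: the barrier in electronic energy above the separated molecules at B3LYP-D3(BJ)/def2-SVP in the gas phase for the ethyl member, 18.1 kcal/mol, is lower than that for the chloro member, 20.8 kcal/mol.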